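`COC(=O)C[C:7]1=[CH:6][C@H:1]([B:5](C)C)[CH:8]=[CH:4]1`

Let us draw what we have. A five-membered carbon ring carries boron B5, with its two methyl groups, on C1, the one saturated ring carbon, which also holds a hydrogen. C1 has C6 and C8 as neighbours, and each of these stands in a ring double bond: C6 to C7, and C8 to C4. C7 carries the side chain, a methylene group leading to the methyl ester.

Here is the step as drawn: `COC(=O)C[C:7]1=[CH:6][C@H:1]([B:5](C)C)[CH:8]=[CH:4]1>>COC(=O)C[C:7]1=[CH:4][C@@H:8]([B:5](C)C)[CH:1]=[CH:6]1`.

We read off the drawing that B5-C1 breaks and B5-C8 forms. In the ring, C1-C6 rises to a double bond and C4-C7 rises to a double bond, while C8-C4 drops to a single bond and C7-C6 drops to a single bond.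

The step drawn here, read from left to right, is a [1,5]-sigmatropic shift of a boryl group around a cyclopentadiene ring.

The two sides of this step are mirror images of one molecule, which a drawing without stereo marks does not show: the step is degenerate.

What would someone make of this from the structures alone? The forecaster reasoned that the empty p orbital on boron should take up electron density from the diene as the bond to C1 weakened. It expected this orbital to make the shift an easy one. The forecaster thought that the side chain on C7 should help a little further by withdrawing electrons. The forecaster reasoned that both sides were the same isomer in constitution, and it expected the two ends to lie level in energy.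

Now we turn to numbers, and we fix our convention first: unless something else is named, an energy here is an electronic energy at ωB97M-V/def2-TZVP on geometries from B3LYP-D3(BJ)/def2-SVP in the gas phase, and a barrier is counted from the reactant at its lowest located minimum.

How high is the climb? The calculation gives a barrier of 4.1 kcal/mol in electronic energy above the reactant at its lowest located minimum at ωB97M-V/def2-TZVP//B3LYP-D3(BJ)/def2-SVP in the gas phase.

The blind forecast of 10.0 kcal/mol for the barrier in electronic energy above the reactant at its lowest located minimum at ωB97M-V/def2-TZVP//B3LYP-D3(BJ)/def2-SVP in the gas phase was 5.9 kcal/mol too high.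

That is one saddle point, and we can quote it in several kinds of energy. Adding zero-point energy, we arrive at a barrier of 3.8 kcal/mol in electronic energy with zero-point energy above the reactant at its lowest located minimum at ωB97M-V/def2-TZVP//B3LYP-D3(BJ)/def2-SVP in the gas phase. Enthalpy comes next, with a barrier of 3.4 kcal/mol in enthalpy above the reactant at its lowest located minimum at ωB97M-V/def2-TZVP//B3LYP-D3(BJ)/def2-SVP in the gas phase. For free energy we write down a barrier of 4.3 kcal/mol in free energy (harmonic, 1 atm) above the reactant at its lowest located minimum at ωB97M-V/def2-TZVP//B3LYP-D3(BJ)/def2-SVP in the gas phase. Treating the low modes differently brings us to a barrier of 4.2 kcal/mol in free energy (low modes after Grimme, 1 atm) above the reactant at its lowest located minimum at ωB97M-V/def2-TZVP//B3LYP-D3(BJ)/def2-SVP in the gas phase.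

A standard state is the fixed reference concentration of a dissolved species, or the fixed reference pressure of a gas, to which a free energy is referred. Passing to the concentration reference, we note a barrier of 4.3 kcal/mol in free energy (harmonic, 1 M) above the reactant at its lowest located minimum at ωB97M-V/def2-TZVP//B3LYP-D3(BJ)/def2-SVP in the gas phase. The low-mode treatment on that same reference leaves us with a barrier of 4.2 kcal/mol in free energy (low modes after Grimme, 1 M) above the reactant at its lowest located minimum at ωB97M-V/def2-TZVP//B3LYP-D3(BJ)/def2-SVP in the gas phase.

Now we keep the geometries and vary the method. With the saddle point and the minima on both sides kept as optimised at B3LYP-D3(BJ)/def2-SVP, the barrier in electronic energy above the reactant at its lowest located minimum in the gas phase comes to 4.7 kcal/mol at B3LYP-D3(BJ)/def2-SVP, 5.5 kcal/mol at B3LYP-D3(BJ)/def2-TZVP, 2.6 kcal/mol at PBE0-D3(BJ)/def2-TZVP, 4.8 kcal/mol at ωB97X-D/6-311+G(d,p) and 4.1 kcal/mol at ωB97M-V/def2-TZVP.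

We take the shifts one at a time, starting with the larger basis on the same functional: going from B3LYP-D3(BJ)/def2-SVP to B3LYP-D3(BJ)/def2-TZVP//B3LYP-D3(BJ)/def2-SVP, in electronic energy in the gas phase, moves the barrier, counted from the reactant at its lowest located minimum, by 0.8 kcal/mol, which counts as about the same. Then we look at the next functional on the board, where going from B3LYP-D3(BJ)/def2-SVP to PBE0-D3(BJ)/def2-TZVP//B3LYP-D3(BJ)/def2-SVP, in electronic energy in the gas phase, lowers the barrier, counted from the reactant at its lowest located minimum, by 2.1 kcal/mol. The remaining entry on our list reads across in the same way, and going from B3LYP-D3(BJ)/def2-SVP to ωB97X-D/6-311+G(d,p)//B3LYP-D3(BJ)/def2-SVP, in electronic energy in the gas phase, moves the barrier, counted from the reactant at its lowest located minimum, by 0.1 kcal/mol, which counts as about the same.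

That leaves the question of where the step leads. We find a reaction energy of -0.1 kcal/mol in electronic energy between the minima at the two ends of the path at ωB97M-V/def2-TZVP//B3LYP-D3(BJ)/def2-SVP in the gas phase. We also have a reaction energy of -0.4 kcal/mol in electronic energy between the minima at the two ends of the path at B3LYP-D3(BJ)/def2-SVP in the gas phase. Our final entry is a reaction energy of 0.0 kcal/mol in electronic energy between the separate, relaxed molecules of the two sides at ωB97M-V/def2-TZVP//B3LYP-D3(BJ)/def2-SVP in the gas phase.

The blind forecast of 0.0 kcal/mol for the reaction energy in electronic energy between the separate, relaxed molecules of the two sides at ωB97M-V/def2-TZVP//B3LYP-D3(BJ)/def2-SVP in the gas phase was exactly right, which counts as a hit.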